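I start from the step as drawn: `COC(=O)N[c:3]1nc[cH:5][n:8][n:6]1.CC(C)(F)[C:9]#[CH:2]>>COC(=O)N[c:3]1nc[cH:5][cH:2][c:9]1C(C)(C)F.[N:8]#[N:6]`.

C3-C9 has to form. C5-C2 has to form. C3-N6 has to break, and N8-C5 has to break. I read the ring of `COC(=O)N[c:3]1nc[cH:5][n:8][n:6]1` now. It has six atoms, three of them nitrogen. C3 carries the nitrogen with the methoxycarbonyl group, and C5 carries a hydrogen. C3 and C5 stand across the ring from each other, so the two ends of `[CH:2]#[C:9]C(C)(C)F` can bridge them. C9 carries the carbon with two methyl groups and a fluorine, and C2 carries a hydrogen. N6 and N8 stay joined and leave as `N#N`. C2 and C9 stay joined as well and end up in `COC(=O)Nc1ncccc1C(C)(C)F`, a six-membered ring with one ring nitrogen.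

As drawn, from left to right, this step is a Diels-Alder reaction of a triazine or pyridazine with an alkyne in which dinitrogen leaves in the same kinetic step. From the saddle point the path followed at this level leads down to the aromatic ring and dinitrogen and passes the bicyclic adduct's geometry without stopping at a minimum.

The saddle point and the minima on both sides were optimised at B3LYP-D3(BJ)/def2-SVP. Every other level here is a single point on those structures. That leaves me three questions. How high is the barrier at each level? What reaction energy does each level give? How far does each number lie from the one at the geometry's own level?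

Here the level is B3LYP-D3(BJ)/def2-SVP in the gas phase, energies are told in electronic energy and a barrier is measured from the separated molecules, save where something else is named. I begin with the geometry's own level, and the calculation gives an 18.4 kcal/mol barrier above the separated molecules, in electronic energy at B3LYP-D3(BJ)/def2-SVP in the gas phase. I change the functional and the basis set, and I get a 20.3 kcal/mol barrier above the separated molecules, in electronic energy at M06-2X/6-31G(d)//B3LYP-D3(BJ)/def2-SVP in the gas phase.

Next I take one functional with two basis sets. Its opening entry is a 16.0 kcal/mol barrier above the separated molecules, in electronic energy at PBE0-D3(BJ)/def2-SVP//B3LYP-D3(BJ)/def2-SVP in the gas phase. Its second entry is a 20.8 kcal/mol barrier above the separated molecules, in electronic energy at PBE0-D3(BJ)/def2-TZVP//B3LYP-D3(BJ)/def2-SVP in the gas phase. One more functional remains, and it brings a 25.3 kcal/mol barrier above the separated molecules, in electronic energy at ωB97X-D/6-311+G(d,p)//B3LYP-D3(BJ)/def2-SVP in the gas phase.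

Now the products, in the same order of levels. I begin with a reaction energy that comes to -97.9 kcal/mol between the separate, relaxed molecules of the two sides, in electronic energy at B3LYP-D3(BJ)/def2-SVP in the gas phase. Next I write down a reaction energy that comes to -100.1 kcal/mol between the separate, relaxed molecules of the two sides, in electronic energy at M06-2X/6-31G(d)//B3LYP-D3(BJ)/def2-SVP in the gas phase. The pair with one functional has a reaction energy that comes to -99.2 kcal/mol between the separate, relaxed molecules of the two sides, in electronic energy at PBE0-D3(BJ)/def2-SVP//B3LYP-D3(BJ)/def2-SVP in the gas phase. Its partner has a reaction energy that comes to -96.2 kcal/mol between the separate, relaxed molecules of the two sides, in electronic energy at PBE0-D3(BJ)/def2-TZVP//B3LYP-D3(BJ)/def2-SVP in the gas phase. The last entry is a reaction energy that comes to -98.1 kcal/mol between the separate, relaxed molecules of the two sides, in electronic energy at ωB97X-D/6-311+G(d,p)//B3LYP-D3(BJ)/def2-SVP in the gas phase.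

I return to the barriers and write each distance from the geometry's own level. I keep the order I used. Set against B3LYP-D3(BJ)/def2-SVP, M06-2X/6-31G(d)//B3LYP-D3(BJ)/def2-SVP raises the barrier, counted from the separated molecules, by 1.9 kcal/mol; both barriers are in electronic energy in the gas phase. On to the pair of basis sets. Set against B3LYP-D3(BJ)/def2-SVP, PBE0-D3(BJ)/def2-SVP//B3LYP-D3(BJ)/def2-SVP lowers the barrier, counted from the separated molecules, by 2.4 kcal/mol; both barriers are in electronic energy in the gas phase. Now its partner. Set against B3LYP-D3(BJ)/def2-SVP, PBE0-D3(BJ)/def2-TZVP//B3LYP-D3(BJ)/def2-SVP raises the barrier, counted from the separated molecules, by 2.4 kcal/mol; both barriers are in electronic energy in the gas phase. One distance is still open. Set against B3LYP-D3(BJ)/def2-SVP, ωB97X-D/6-311+G(d,p)//B3LYP-D3(BJ)/def2-SVP raises the barrier, counted from the separated molecules, by 6.9 kcal/mol; both barriers are in electronic energy in the gas phase.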